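The question is how high the barrier of the step `C/[CH:3]=[CH:9]/[CH:6]=[CH2:2].CC(C)OC[CH:1]=[O:4]>>CC(C)OC[C@@H:1]1[C@@H:3](C)[CH:9]=[CH:6][CH2:2][O:4]1` stands, and what that height depends on when one saddle point is quoted in different kinds of energy.

C3 carries a methyl group and stands at one end of the diene, while C2 at the other end is a plain methylene end. C1 is the carbonyl carbon of the aldehyde, bonded to a hydrogen and to a methylene group whose oxygen bears an isopropyl group. O4 is the carbonyl oxygen. Two bonds form, C3-C1 and C2-O4, and a ring of six atoms closes. C9-C6 rises to a double bond. C3-C9 drops to a single bond, as do C6-C2 and C1-O4.

The step drawn here, read from left to right, is a hetero-Diels-Alder reaction of a diene with a heterodienophile.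

The forecaster reasoned that the alkoxymethyl substituent would pull only weakly on the carbonyl group. The forecaster reasoned that the single methyl group would activate the diene only weakly. It thought a carbonyl group a poorer partner than an alkene, since its double bond would be strong and polar. The forecaster concluded that these points would set the height of the uncatalysed barrier. It reasoned that two pi bonds would be traded for two sigma bonds. It expected the step to run downhill by less than an all-carbon cycloaddition would, because a strong carbon-oxygen pi bond would be given up.

What follows is electronic energy at ωB97M-V/def2-TZVP on geometries from B3LYP-D3(BJ)/def2-SVP in the gas phase, with each barrier counted from the separated molecules, wherever nothing else is named. The transition state computed for this step is the exo one. The calculation gives a barrier of 28.0 kcal/mol in electronic energy above the separated molecules at ωB97M-V/def2-TZVP//B3LYP-D3(BJ)/def2-SVP in the gas phase. The blind forecast of 27.0 kcal/mol for the barrier in electronic energy above the separated molecules at ωB97M-V/def2-TZVP//B3LYP-D3(BJ)/def2-SVP in the gas phase proved 1.0 kcal/mol too low, which counts as a hit.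

The next kind of energy gives the saddle point a barrier of 30.3 kcal/mol in electronic energy with zero-point energy above the separated molecules at ωB97M-V/def2-TZVP//B3LYP-D3(BJ)/def2-SVP in the gas phase. Next in line stands a barrier of 29.3 kcal/mol in enthalpy above the separated molecules at ωB97M-V/def2-TZVP//B3LYP-D3(BJ)/def2-SVP in the gas phase. Beyond that comes a barrier of 43.6 kcal/mol in free energy (harmonic, 1 atm) above the separated molecules at ωB97M-V/def2-TZVP//B3LYP-D3(BJ)/def2-SVP in the gas phase. At B3LYP-D3(BJ)/def2-SVP in the gas phase, free energy (harmonic, 1 atm) in place of electronic energy raises the barrier, counted from the separated molecules, by 15.6 kcal/mol. A different treatment of the low modes yields a barrier of 44.4 kcal/mol in free energy (low modes after Grimme, 1 atm) above the separated molecules at ωB97M-V/def2-TZVP//B3LYP-D3(BJ)/def2-SVP in the gas phase.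

The standard state of a free energy for dissolved molecules is the fixed reference concentration at which each species is taken to be present. Changing that reference gives a barrier of 41.7 kcal/mol in free energy (harmonic, 1 M) above the separated molecules at ωB97M-V/def2-TZVP//B3LYP-D3(BJ)/def2-SVP in the gas phase. With the low modes treated as before, the figure is a barrier of 42.5 kcal/mol in free energy (low modes after Grimme, 1 M) above the separated molecules at ωB97M-V/def2-TZVP//B3LYP-D3(BJ)/def2-SVP in the gas phase.

The last question is where the step leads. The path ends on a reaction energy that comes to -21.6 kcal/mol in electronic energy between the minima at the two ends of the path at B3LYP-D3(BJ)/def2-SVP in the gas phase. The step also has a reaction energy that comes to -23.2 kcal/mol in electronic energy between the minima at the two ends of the path at ωB97M-V/def2-TZVP//B3LYP-D3(BJ)/def2-SVP in the gas phase. The separated molecules give a reaction energy that comes to -26.8 kcal/mol in electronic energy between the separate, relaxed molecules of the two sides at ωB97M-V/def2-TZVP//B3LYP-D3(BJ)/def2-SVP in the gas phase. The blind forecast of -17.0 kcal/mol for the reaction energy in electronic energy between the separate, relaxed molecules of the two sides at ωB97M-V/def2-TZVP//B3LYP-D3(BJ)/def2-SVP in the gas phase proved 9.8 kcal/mol too high.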